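`C1C[N+:9]([O-:2])=[CH:1]C1.CC1(C)CC(C)(C)[C:3]1=[S:8]`

The ring of atoms in which the bonds change has five members at the saddle point, C1, N9, O2, C3 and S8, and the reaction as drawn carries the same labels: `C1C[N+:9]([O-:2])=[CH:1]C1.CC1(C)CC(C)(C)[C:3]1=[S:8]>>CC1(C)CC(C)(C)[C:3]12[O:2][N:9]1CCC[C@H:1]1[S:8]2`. The step drawn here, read from left to right, is a 1,3-dipolar cycloaddition of a nitrone to a thiocarbonyl group.

The nitrone is `[O-:2][N+:9]1=[CH:1]CCC1`. Its ring has five atoms: N9, C1 and three methylene carbons. N9 carries the formal positive charge, and O2, bonded to N9 and to nothing else, carries the formal negative charge. The double bond of this molecule runs from N9 to C1. C1 bears one hydrogen and a ring methylene group, N9 bears the ring methylene group at the other side, and the ring carries no further substituent.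

The thiocarbonyl partner is `CC1(C)CC(C)(C)[C:3]1=[S:8]`. Its ring has four carbon atoms. C3 is the ring carbon that holds S8 through a double bond, and it bears no hydrogen. Each of the two ring neighbours of C3 is a quaternary carbon with two methyl groups, and a methylene carbon links these two neighbours at the far side of the ring. Four methyl groups therefore stand on the carbons directly next to C3.

The product is `CC1(C)CC(C)(C)[C:3]12[O:2][N:9]1CCC[C@H:1]1[S:8]2`. Two new bonds join the partners: C1-S8 forms between the nitrone carbon and the sulfur, and O2-C3 forms between the nitrone oxygen and the thiocarbonyl carbon. C1-N9 drops to a single bond, and S8-C3 drops to a single bond. O2 remains bonded to N9, drawn single on both sides, and the drawn product has no formal charges. The new ring of the product has five atoms, in the sequence C3, O2, N9, C1, S8. It shares the bond between N9 and C1 with the ring that came from the nitrone. C3 is a spiro centre that also belongs to the four-membered ring, bonded to O2, S8 and the two quaternary carbons. C1 keeps its hydrogen and its ring methylene group, and is drawn as a stereocentre.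

Energies are electronic, at B3LYP-D3(BJ)/def2-SVP in the gas phase, counted from the complex of the two partners; how far a bond has come means the share made of its change in Wiberg bond order between the path's two ends. The step has a barrier of 8.6 kcal/mol and a reaction energy of -10.5 kcal/mol. At the saddle point C1-S8 measures 2.46 Å (bond order 0.35) and O2-C3 measures 1.98 Å (bond order 0.43). 42%: so far, on the mean, the two forming bonds have come at the saddle point; over 32 steps of the class, computed alike, the median is 34%, and the middle eight tenths run from 28% to 39%: this step lies over the upper end of that span. Halved at the median of their reaction energies, -15.2 kcal/mol, these steps show a median of 32% at the saddle points of the more downhill half and of 37% in the other half: in this class the bonds have come less far at the saddle points of the more downhill steps; this step is of the less downhill half. Three classes, computed alike and ordered by their median reaction energies, each with that median and, behind it, the median of how far the bonds have come at its saddle points: 52 steps of the kind a hydroboration of an alkyne by a free monomeric borane, boron and hydrogen adding to one side over four centres: -48.6 kcal/mol, 28%; this step's own class, 32 steps: -15.2 kcal/mol, 34%; 47 steps of the kind a [3,3]-sigmatropic shift of an allylic azide (Winstein rearrangement): +3.7 kcal/mol, 53%. On a next step of this step's class allow for 6 points to either side of the class's median: eight of ten or more of its steps lie within that; less far the more downhill that next step is.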